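The drawn reaction `Cl[C:4]([CH:7]=[C:8]=[O:9])=[O:10].Fc1cc(F)cc([CH:5]=[O:3])c1>>Fc1cc(F)cc([C@@H:5]2[O:10][C:4](Cl)=[CH:7][C:8](=[O:9])[O:3]2)c1` carries a chlorine on C4, the carbon that also holds O10 and C7. The methyl member, `C[C:4](=[O:10])[CH:7]=[C:8]=[O:9].Fc1cc(F)cc([CH:5]=[O:3])c1>>C[C:4]1=[CH:7][C:8](=[O:9])[O:3][C@@H:5](c2cc(F)cc(F)c2)[O:10]1`, carries a methyl group on that same carbon, and the aldehyde `[O:3]=[CH:5]c1cc(F)cc(F)c1` is the partner in both. Two bonds form in each: O10-C5 and C8-O3. The varied group sits on C4, next to O10, an atom that gains a bond; C4 itself is an end of neither new bond. The way from the group to C8 runs through C4 and C7.

These drawings leave the effect of the swap open. What has to be known? Does the barrier respond at all, and by how much? Does the new bond at O10 respond, the one at C8, or both?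

Any energy needs its convention, and here the level is ωB97M-V/def2-TZVP//B3LYP-D3(BJ)/def2-SVP in the gas phase and the energies are given in electronic energy, unless something else is named; a barrier is counted from the separated molecules. In the calculation, going from the chloro member to the methyl member lowers the barrier in electronic energy above the separated molecules at ωB97M-V/def2-TZVP//B3LYP-D3(BJ)/def2-SVP in the gas phase by 1.4 kcal/mol, from 5.2 kcal/mol to 3.8 kcal/mol. A careful reader asks for a second reading of these two barriers, and the geometry calculation supplies one: the barrier in electronic energy above the separated molecules at B3LYP-D3(BJ)/def2-SVP in the gas phase for the chloro member, 0.8 kcal/mol, is higher than that for the methyl member, -1.7 kcal/mol.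

The transition states come next, and bond language needs its definition as well: charges are IAO charges and bond orders are Wiberg bond orders in the IAO basis, at B3LYP-D3(BJ)/def2-SVP. O10-C5 is the bond nearest the varied group. Has it come as far as its partner bond in the chloro member? At the transition state of the chloro member, O10-C5 is less advanced than C8-O3. How far have the two forming bonds travelled in each member? The mean share of their change in bond order that the two forming bonds have made at the transition state of the chloro member, 32%, is larger than that at the transition state of the methyl member, 20%. Where on the path do these saddle points stand? The transition state is early in both members. And how evenly do the bonds change? The synchronicity at the transition state of the methyl member, 0.78, is larger than that at the transition state of the chloro member, 0.55.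

Now the atoms themselves. The oxygen O10 shows a charge of -0.42 e on O10 at the transition state of the chloro member and a charge of -0.44 e on O10 at the transition state of the methyl member. At the two carbons taking up the new bonds, the two members are about the same in the charge on C8 and the charge on C5, all at the transition state. Where does the step end? By the computed energies, the reaction energy in electronic energy between the separate, relaxed molecules of the two sides at ωB97M-V/def2-TZVP//B3LYP-D3(BJ)/def2-SVP in the gas phase for the chloro member, -18.2 kcal/mol, is higher than that for the methyl member, -28.7 kcal/mol.

One atom remains, the aldehyde oxygen O3, which takes up the bond to C8. The charge on O3 at the transition state of the chloro member, -0.33 e, is more positive than that at the transition state of the methyl member, -0.39 e. Does the charge on O3 go along with the barrier in this pair?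

In this pair the lower barrier in electronic energy above the separated molecules at ωB97M-V/def2-TZVP//B3LYP-D3(BJ)/def2-SVP in the gas phase goes with the more negative charge on O3 at the transition state.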